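`CS[C:9](=[S:6])[O:4][C@@:2](C)(CC1OCCO1)[CH3:5]`

A: C2 carries O4, a methyl group, the methyl carbon C5 and a methylene group. That methylene leads on to a five-membered ring with two oxygens. H5 sits on C5. O4 links C2 to C9, and C9 also bears S6 as a doubly bound sulfur and a methylthio group. The step as drawn is `CS[C:9](=[S:6])[O:4][C@@:2](C)(CC1OCCO1)[CH3:5]>>CS[C:9]([SH:6])=[O:4].C[C:2](CC1OCCO1)=[CH2:5]`.

A: The step drawn here, read from left to right, is a Chugaev elimination.

B: Which bonds change?

A: H5-S6 forms, while H5-C5 and C2-O4 break. C5-C2 rises to a double bond, O4-C9 rises to a double bond, and C9-S6 drops to a single bond. H5, S6, C9, O4, C2 and C5 form a ring of six atoms at the transition state.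

B: What did a forecast from the structures alone make of this?

A: The forecaster reasoned that the tertiary carbon C2 should make the barrier a little lower than a secondary carbon would. The forecaster expected C2-O4 to change before H5-S6, because it pictured that bond as the weakest link and C2 as able to support charge. The forecaster judged the transition state central, with both changes partly advanced. It pictured a single saddle with no intermediate, and it concluded that the path would run in one stage.

B: Now the path itself. On what footing do we read it?

A: Here the level is B3LYP-D3(BJ)/def2-SVP in the gas phase, energies are told in electronic energy and a barrier is measured from the minimum at the reactant end of the path, save where something else is named. Charges are IAO charges and bond orders are Wiberg bond orders in the IAO basis.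

B: Where do H5-S6, H5-C5 and C2-O4 stand at a point low on the climb?

A: 26% into the stretch of the path in which the bonds change, the electronic energy at B3LYP-D3(BJ)/def2-SVP in the gas phase stands at 22.6 kcal/mol above the minimum at the reactant end of the path; H5-S6 is 2.19 Å long (bond order 0.08), H5-C5 is 1.11 Å long (0.85), C2-O4 is 1.84 Å long (0.59).

B: Where does the transition state lie?

A: The transition state comes at 64% of the stretch of the path in which the bonds change. The blind forecast that the transition state would be central holds: at the transition state the three forming and breaking bonds stand, on average, at 47% of their change in bond order; under 40% counts as early and over 60% as late, so it is central; the per cent of the stretch measures something else, the place on the way.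

B: How high is that saddle point?

A: The calculation gives a 34.9 kcal/mol barrier above the minimum at the reactant end of the path, in electronic energy at ωB97M-V/def2-TZVP//B3LYP-D3(BJ)/def2-SVP in the gas phase. The path's own barrier is a 29.0 kcal/mol barrier above the minimum at the reactant end of the path, in electronic energy at B3LYP-D3(BJ)/def2-SVP in the gas phase. The blind forecast of 33.0 kcal/mol for the barrier in electronic energy above the minimum at the reactant end of the path at B3LYP-D3(BJ)/def2-SVP in the gas phase was 4.0 kcal/mol too high.

B: Do the bonds change together or one after the other?

A: Along the path C2-O4 changes before H5-C5, and along the path H5-C5 and H5-S6 change together. C2-O4 has made half of its change by 41% of the stretch of the path in which the bonds change; H5-S6 has made half of its change by 74% of that stretch. The blind forecast that C2-O4 would change before H5-S6 along the path holds: along the path C2-O4 changes before H5-S6. On the shape of the path, the forecast that the path would run in one stage holds: the path has a single stage.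

B: Beyond the saddle point, where do H5-S6, H5-C5 and C2-O4 stand?

A: 75% into the stretch of the path in which the bonds change, the electronic energy at B3LYP-D3(BJ)/def2-SVP in the gas phase stands at 27.7 kcal/mol above the minimum at the reactant end of the path; H5-S6 is 1.65 Å long (bond order 0.51), H5-C5 is 1.40 Å long (0.40), C2-O4 is 2.34 Å long (0.09). The path goes on beyond the point at 75% of that stretch: the energy there is still 18.9 kcal/mol above the minimum at the product end of the path. The step comes with a reaction energy that comes to 8.8 kcal/mol between the minima at the two ends of the path, in electronic energy at B3LYP-D3(BJ)/def2-SVP in the gas phase.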